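`FC(F)(F)/[CH:6]=[CH:8]/[CH:2]=[CH2:3].CC(=O)/[CH:5]=[CH:7]/Cl`

Two carbon-carbon bonds have to be made: C3-C5 forms and C6-C7 forms. The first joins the methylene end of the diene `[CH2:3]=[CH:2]/[CH:8]=[CH:6]/C(F)(F)F` to the carbon of the alkene `CC(=O)/[CH:5]=[CH:7]/Cl` that bears the acetyl group. The second joins the diene carbon that bears the trifluoromethyl group to the alkene carbon that bears chlorine. Within the diene, C3-C2 drops to a single bond and C8-C6 drops to a single bond, while C2-C8 rises to a double bond. In the alkene, C5-C7 drops to a single bond. The product `CC(=O)[C@@H]1CC=C[C@H](C(F)(F)F)[C@H]1Cl` is a cyclohexene. At the saddle point the reacting atoms form a ring of six atoms, the diene is s-cis and the approach is endo.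

How high is the barrier of this step, from where is it counted, and how does the figure depend on the level chosen for the energy? A convention comes before any value: energies are given in electronic energy at ωB97M-V/def2-TZVP//B3LYP-D3(BJ)/def2-SVP in the gas phase, unless something else is named, and a barrier is counted from the separated molecules. On that footing the saddle point stands at a barrier of 18.6 kcal/mol in electronic energy above the separated molecules at ωB97M-V/def2-TZVP//B3LYP-D3(BJ)/def2-SVP in the gas phase.

Which other starting point does the count have? For the same saddle point the calculation finds a barrier of 21.3 kcal/mol in electronic energy above the complex of the two partners at ωB97M-V/def2-TZVP//B3LYP-D3(BJ)/def2-SVP in the gas phase. What do other levels give on the same geometries? With the count back at the separated molecules, the barrier in electronic energy above the separated molecules in the gas phase, always with the saddle point and the minima on both sides as optimised at B3LYP-D3(BJ)/def2-SVP, comes to 11.7 kcal/mol at B3LYP-D3(BJ)/def2-SVP, 13.8 kcal/mol at M06-2X/6-31G(d), 14.5 kcal/mol at PBE0-D3(BJ)/def2-TZVP, 16.4 kcal/mol at ωB97X-D/def2-SVP and 18.6 kcal/mol at ωB97M-V/def2-TZVP. Each entry can be set against the level of the geometry itself. For one, in electronic energy in the gas phase, the change from B3LYP-D3(BJ)/def2-SVP to M06-2X/6-31G(d)//B3LYP-D3(BJ)/def2-SVP raises the barrier, counted from the separated molecules, by 2.1 kcal/mol. Next, in electronic energy in the gas phase, the change from B3LYP-D3(BJ)/def2-SVP to PBE0-D3(BJ)/def2-TZVP//B3LYP-D3(BJ)/def2-SVP raises the barrier, counted from the separated molecules, by 2.8 kcal/mol. Finally, in electronic energy in the gas phase, the change from B3LYP-D3(BJ)/def2-SVP to ωB97X-D/def2-SVP//B3LYP-D3(BJ)/def2-SVP raises the barrier, counted from the separated molecules, by 4.7 kcal/mol.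

What does a continuum around the molecules do to the barrier? For acetonitrile, going from the gas phase to the SMD (solvation model based on density) continuum model of acetonitrile at B3LYP-D3(BJ)/def2-SVP, in electronic energy, moves the barrier, counted from the separated molecules, by 0.0 kcal/mol, which counts as about the same. For toluene, going from the gas phase to the SMD (solvation model based on density) continuum model of toluene at B3LYP-D3(BJ)/def2-SVP, in electronic energy, moves the barrier, counted from the separated molecules, by 0.8 kcal/mol, which counts as about the same.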